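The question is how high the barrier is for the addition of `[CH2:3]=[N+:4](C)[N-:6]C(C)=O` to `[CH2:8]=[CH:9]C(=O)NC`, and which number that word stands for.

Two new bonds have to be made. C3-C8 forms between the two terminal methylene carbons, and N6-C9 forms between the negatively charged nitrogen N6, which carries the acetyl group, and C9, which carries the amide group. C3-N4 drops to a single bond, and C8-C9 drops to a single bond. The formal charges on N4 and N6 are gone in the product `CNC(=O)[C@H]1CCN(C)N1C(C)=O`, which holds a five-membered ring. The transition state of this step is exo, with the amide carbonyl group on C9 turned s-trans to the reacting C8-C9 double bond.

How high does that saddle point stand, in which kind of energy, and counted from where? To fix the terms, barriers are counted from the separated molecules; unless something else is named they are given in electronic energy, in the gas phase, at ωB97M-V/def2-TZVP//B3LYP-D3(BJ)/def2-SVP. Starting from the bare electronic energy, the step has a barrier of 8.8 kcal/mol in electronic energy above the separated molecules at ωB97M-V/def2-TZVP//B3LYP-D3(BJ)/def2-SVP in the gas phase.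

Zero-point energy is the next term to include, and with it the step has a barrier of 10.3 kcal/mol in electronic energy with zero-point energy above the separated molecules at ωB97M-V/def2-TZVP//B3LYP-D3(BJ)/def2-SVP in the gas phase. Enthalpy then gives a barrier of 9.7 kcal/mol in enthalpy above the separated molecules at ωB97M-V/def2-TZVP//B3LYP-D3(BJ)/def2-SVP in the gas phase. Free energy comes after that, and its harmonic form yields a barrier of 23.6 kcal/mol in free energy (harmonic, 1 atm) above the separated molecules at ωB97M-V/def2-TZVP//B3LYP-D3(BJ)/def2-SVP in the gas phase. The same move can be read at the level of the geometry: going from electronic energy to free energy (harmonic, 1 atm) at B3LYP-D3(BJ)/def2-SVP in the gas phase raises the barrier, counted from the separated molecules, by 14.8 kcal/mol.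

The treatment of low modes after Grimme places the entropy of each vibration between that of a harmonic oscillator and that of a free rotor, the softer the vibration, the closer to the rotor, while zero-point energy and enthalpy stay harmonic. With this treatment the step has a barrier of 24.1 kcal/mol in free energy (low modes after Grimme, 1 atm) above the separated molecules at ωB97M-V/def2-TZVP//B3LYP-D3(BJ)/def2-SVP in the gas phase.

The standard state is the remaining choice in the kind of energy. The harmonic free energy at the molar standard state comes to a barrier of 21.7 kcal/mol in free energy (harmonic, 1 M) above the separated molecules at ωB97M-V/def2-TZVP//B3LYP-D3(BJ)/def2-SVP in the gas phase. The Grimme treatment at that standard state comes to a barrier of 22.2 kcal/mol in free energy (low modes after Grimme, 1 M) above the separated molecules at ωB97M-V/def2-TZVP//B3LYP-D3(BJ)/def2-SVP in the gas phase.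

Each count so far began at the separated molecules. The count has a second possible zero, and from it the step has a barrier of 13.2 kcal/mol in electronic energy above the complex of the two partners at ωB97M-V/def2-TZVP//B3LYP-D3(BJ)/def2-SVP in the gas phase. On the same zero, the Grimme treatment at the molar standard state comes to a barrier of 15.5 kcal/mol in free energy (low modes after Grimme, 1 M) above the complex of the two partners at ωB97M-V/def2-TZVP//B3LYP-D3(BJ)/def2-SVP in the gas phase.

How far apart do the two zeros lie? Counted from the complex of the two partners the barrier in electronic energy at B3LYP-D3(BJ)/def2-SVP in the gas phase is 7.6 kcal/mol higher than counted from the separated molecules. One caution: in a basis of this size each partner borrows the other's basis functions once the two are close, which lowers the complex and the transition state by a few kcal/mol against the separated molecules (basis-set superposition).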